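`CC1(C)C[C@H:7]2[CH:3]=[N:2][C@:5]1(C)[N:9]=[N:6]2`

Notes to self on this bicycle. C5 carries a methyl group and has the ring carbon with the two methyl groups right next door; C7 carries one hydrogen and has the ring methylene next door. The reaction as drawn: `CC1(C)C[C@H:7]2[CH:3]=[N:2][C@:5]1(C)[N:9]=[N:6]2>>CC1(C)C[CH:7]=[CH:3][N:2]=[C:5]1C.[N:6]#[N:9]`.

Left side. C5 and C7 are the bridgeheads, and three two-atom bridges join them. One bridge is the carbon with the two methyl groups bonded to the methylene. The second is N2 and C3, double-bonded to each other, with N2 on C5 and C3 on C7. The third is N9 and N6, also double-bonded, with N9 on C5 and N6 on C7. Any two bridges and the two bridgeheads make a six-membered ring.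

Right side. The third bridge has gone as a molecule of dinitrogen, and one six-membered ring stays: C5, N2, C3, C7, the methylene and the carbon with the two methyl groups. So C5-N9 and N6-C7 both break in the same step, and the two nitrogens leave as one unit with a triple bond between them. C5 and C7 are stereocentres on the left and neither is one on the right. The ring on the right has two double bonds, at C5-N2 and at C7-C3, and C3-N2 stands between them as a single bond. The methyl group on C5, the two other methyl groups and the methylene are spectators: none of their bonds changes.

How high is the saddle point between the bicycle and the ring plus dinitrogen?

No structure was relaxed in a solvent: each number there rests on single points at the gas-phase geometries and is set against the gas phase; energies are electronic, at B3LYP-D3(BJ)/def2-SVP, the barrier counted from the minimum at the reactant end of the path; 0.5 kcal/mol or less counts as about the same. The calculation gives this step a barrier of 6.8 kcal/mol in the gas phase. In acetonitrile the conductor-like model raises the barrier by 1.8 kcal/mol and SMD raises it by 2.2 kcal/mol. In toluene the conductor-like model raises the barrier by 1.0 kcal/mol and SMD raises it by 1.1 kcal/mol. In the conductor-like model the barrier comes out 0.8 kcal/mol higher in acetonitrile than in toluene. Charges are IAO charges.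

The labelled atoms are, as drawn, the bridgeheads C5 and C7, the bridge atoms N2 and C3, and the bridge atoms N9 and N6: C5-N9 and N6-C7 break, C5-N2 rises to a double bond, N9-N6 rises to a triple bond, C7-C3 rises to a double bond and C3-N2 drops to a single bond.

Signs aside, the labelled atoms bear about as much charge at the transition state as at the reactant end of the path. Of every 100 steps computed alike whose labelled atoms bear about as much charge, signs aside, at the transition state, acetonitrile in the conductor-like model lowers the barrier in 54, leaves it about the same in 33 and raises it in 13: this step is one of the 13 with the higher barrier; in SMD acetonitrile raises this step's barrier.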